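The groups at the reacting atoms can be read from the drawing: `C[C:4](=[CH2:7])[N-:8][N+:3]#[C:9]c1cccc(Cl)c1>>C[C:4]1=[N:8][N:3]=[C:9](c2cccc(Cl)c2)[CH2:7]1`. The step drawn here, read from left to right, is a 1,5-electrocyclisation of an N-vinyl nitrile imine. The reactant `[CH2:7]=[C:4](C)[N-:8][N+:3]#[C:9]c1cccc(Cl)c1` is an open chain with formal charges on two neighbouring nitrogens, the negative one on N8 and the positive one on N3. N3 is triply bonded to C9, and C9 carries a meta-chlorophenyl group. Next to N8 stands C4, which bears a methyl group and is double-bonded to C7, a terminal methylene carbon. C7 and C9 are the two ends of this five-atom chain, and the one bond drawn as forming joins them: C9-C7 is the new bond. C4-C7 drops to a single bond, N8-C4 rises to a double bond, and C9-N3 passes from a triple to a double bond. The product `C[C:4]1=[N:8][N:3]=[C:9](c2cccc(Cl)c2)[CH2:7]1` is a neutral five-membered ring with no formal charges, and in it C7 is a ring methylene between C4 and C9. Both barriers are electronic energies in the gas phase, counted from the reactant at its lowest located minimum, on geometries from B3LYP-D3(BJ)/def2-SVP. This step's barrier is 18.4 kcal/mol at M06-2X/def2-TZVP and 13.5 kcal/mol at ωB97M-V/def2-TZVP: it moves by -4.9 kcal/mol. The class's own record, 104 steps computed alike: a median move of -4.1 kcal/mol, eight of ten from -5.1 kcal/mol to -3.7 kcal/mol: this step lies inside that span. For a next step computed alike expect the barrier at ωB97M-V/def2-TZVP within 1.0 kcal/mol of its barrier at M06-2X/def2-TZVP plus the class's median: eight of ten or more of the counted steps lay inside. This step's own barriers, 18.4 kcal/mol at M06-2X/def2-TZVP and 13.5 kcal/mol at ωB97M-V/def2-TZVP, differ by 4.9 kcal/mol; with the median added the sum reads 14.3 kcal/mol and misses by 0.8 kcal/mol: within the allowance. This step does not belong to the 104 steps counted.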